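`FC(F)(F)/[C:5]([CH:4]=[CH2:7])=[CH:1]\CCC/[CH:6]=[CH:3]/C(F)(F)F`

Which bonds have to be made and broken in this step, and what does the step tell me about a further one like it?

Take the bonds to be made, C7-C3 and C1-C6, and read them off the reaction as drawn: `FC(F)(F)/[C:5]([CH:4]=[CH2:7])=[CH:1]\CCC/[CH:6]=[CH:3]/C(F)(F)F>>FC(F)(F)[C:5]1=[CH:4][CH2:7][C@H:3](C(F)(F)F)[C@H:6]2CCC[C@H:1]12`. As drawn, from left to right, this step is an intramolecular Diels-Alder reaction.

The reactant is a single acyclic molecule with three carbon-carbon double bonds. Its diene runs over C7, C4, C5 and C1, with double bonds between C7 and C4 and between C5 and C1, and a single bond between C4 and C5. The remaining double bond, the dienophile, joins C6 and C3. A tether of three methylene groups links C1 to C6. C7 is a methylene end. C4, C1, C6 and C3 each carry one hydrogen. Trifluoromethyl groups sit on C5 and on C3.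

As for breaking, no atom leaves its partner: what is gone on the product side is the three double bonds of the reactant. C7-C4 drops to a single bond, as do C5-C1 and C3-C6, and C4-C5 rises to a double bond.

The product is a fused bicycle, a six-membered ring and a five-membered ring that share one bond. Walking the new ring from C5, we meet C4, C7, C3, C6 and C1, and C1 is bonded back to C5. The shared bond is C1-C6, and the three tether carbons complete the second ring. The product is drawn with a defined configuration at C3, C6 and C1.

All energies are electronic energies in the gas phase; the geometries come from B3LYP-D3(BJ)/def2-SVP and stay the same at both levels; by reaction energy is meant the difference between the reactant and the product, each at its lowest located minimum. The reaction energy of this step is -39.4 kcal/mol at B3LYP-D3(BJ)/def2-SVP, -43.2 kcal/mol at ωB97M-V/def2-TZVP: the reaction energy shifts by -3.8 kcal/mol. Among the 360 steps counted for this class, the shift has a median of -3.7 kcal/mol, eight of ten from -4.9 kcal/mol to -2.0 kcal/mol; this step is among those counted and lies inside that span. As to a further step of the class, the estimate of the reaction energy at ωB97M-V/def2-TZVP is the value at B3LYP-D3(BJ)/def2-SVP less 3.7 kcal/mol, with a margin of 1.7 kcal/mol, as far as that span reaches from the median; that margin is on the change of level alone. On this step: -39.4 kcal/mol less 3.7 kcal/mol gives -43.1 kcal/mol; at ωB97M-V/def2-TZVP the calculation gives -43.2 kcal/mol, 0.1 kcal/mol away, inside the margin.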